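`Br[C:2]([CH:6]=[CH2:8])=[CH2:7].CC(C)[CH:9]=[O:4]`

The ring of six atoms in which the bonds change runs C7, C2, C6, C8, O4, C9 and back to C7, and the transition state that spans it is endo. Four of these atoms, the open carbon chain C7, C2, C6 and C8, belong to the diene `[CH2:8]=[CH:6][C:2](=[CH2:7])Br`. C7 and C8 are the two methylene ends of that chain, C6 is an inner carbon bearing one hydrogen, and C2 is the other inner carbon, bearing the bromine atom. The remaining two atoms, C9 and O4, are the carbonyl unit of the aldehyde `CC(C)[CH:9]=[O:4]`. C9 carries one hydrogen and an isopropyl group, whose branching carbon is bonded directly to C9. Two bonds form: C7-C9 joins the methylene end next to the bromine-bearing carbon to the aldehyde carbon, and C8-O4 joins the other methylene end to the aldehyde oxygen. Within the ring, C2-C6 rises to a double bond. C7-C2 drops to a single bond, C6-C8 drops to a single bond, and C9-O4 drops to a single bond. The product `CC(C)[C@H:9]1[CH2:7][C:2](Br)=[CH:6][CH2:8][O:4]1` is a six-membered ring holding one oxygen atom and one carbon-carbon double bond. O4 is bonded to C8 and C9 in this ring. C9 is a stereocentre bearing the isopropyl group and one hydrogen. C7 is a ring methylene between C9 and C2, and C8 is a ring methylene between C6 and O4. The isopropyl group stands on the carbon next to the ring oxygen, and the bromine atom stands on the alkene carbon C2, which is separated from C9 by the methylene C7.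

For this reaction's class there is a card, counted over 30 reactions that we computed ourselves; as drawn, each is a hetero-Diels-Alder reaction of a diene with a heterodienophile, and each has a path that joins its two ends; all of them pair a 2-substituted open-chain diene with an aliphatic aldehyde. Energies are electronic energies at ωB97M-V/def2-TZVP//B3LYP-D3(BJ)/def2-SVP in the gas phase; a barrier counts from the separated molecules. The card's barriers have a median of 27.0 kcal/mol; eight of ten lie between 19.1 kcal/mol and 29.4 kcal/mol. The card's test on itself: each member is left out in turn and given the median of the others; the mean absolute error is 2.6 kcal/mol, and 60% of the estimates lie within two kcal/mol. Left out in its turn, this reaction is given 27.0 kcal/mol. Its calculated barrier is 24.9 kcal/mol. Against the card's middle eight tenths this barrier lies inside the span. The estimate came out 2.1 kcal/mol too high, a miss about as large as the card's mean error of 2.6 kcal/mol. At the saddle point, for C7-C9 the card's middle eight tenths run from 2.03 Å to 2.10 Å, the card's estimate is 2.06 Å, the calculated length 2.07 Å; for C8-O4 the card's middle eight tenths run from 1.95 Å to 2.04 Å, the card's estimate is 2.00 Å, the calculated length 2.00 Å. As judged by how far its bonds have changed, the saddle point is central.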